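At the reactant end of the path, before any bond has started to change, what stands there? Two separate molecules: `COc1cccc([C:3]#[N+:5][O-:6])c1` and `C1[CH:7]=[CH:2]1`. The whole change, as drawn, is `COc1cccc([C:3]#[N+:5][O-:6])c1.C1[CH:7]=[CH:2]1>>COc1cccc([C:3]2=[N:5][O:6][C@@H:2]3C[C@H:7]23)c1`.

The step drawn here, read from left to right, is a 1,3-dipolar cycloaddition of a nitrile oxide to an alkene.

Which atoms of the nitrile oxide take part? Three in a row: C3, N5 and O6. C3 is joined to N5 by a triple bond. N5 carries a formal positive charge, and O6, bonded to N5 alone, carries a formal negative charge.

What does C3 bear? Its one other neighbour is a carbon of a benzene ring. That ring carries a methoxy group meta to C3: one ring carbon lies between the carbon that holds C3 and the carbon that holds the methoxy oxygen. N5 and O6 bear no further group.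

What stands at the reacting atoms of the alkene? These atoms are C7 and C2, joined by a double bond inside a three-membered ring. Each bears one hydrogen, and the third ring member, a methylene carbon, is bonded to both. As drawn, C7 and C2 carry the same groups.

Which bonds form? Two: C3-C7 and O6-C2. Each joins one end of the three-atom chain to one end of the double bond.

What happens to the bonds already there? C7-C2 drops to a single bond, and the three-membered ring stays closed. C3-N5 is drawn triple in the reactant and double in the product. N5-O6 is drawn single on both sides, and the formal charges on N5 and O6 are gone from the product.

What does the product look like? C3, N5, O6, C2 and C7 make up a five-membered ring, which shares the C7-C2 bond with the three-membered ring. The methoxy-bearing benzene ring stays on C3, and C2 and C7 each keep their hydrogen.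

And between the two ends of the path? At the saddle point the reacting atoms C3, N5, O6, C2 and C7 form a ring of five atoms.

A bond's progress is the share made of its change in Wiberg bond order from end to end of the path; the energies, electronic, in the gas phase, at B3LYP-D3(BJ)/def2-SVP, count from the complex of the two partners. This step's barrier is 10.3 kcal/mol and its reaction energy -64.8 kcal/mol. At the saddle point C3-C7 measures 2.27 Å (bond order 0.24) and O6-C2 measures 2.42 Å (bond order 0.18).

20%: so far, on the mean, the two forming bonds have come at the saddle point; over 1,461 steps of the class, computed alike, the median is 26%, and the middle eight tenths run from 21% to 31%: this step lies at the lower edge of that span, within a point of its end. Cut in two at their median reaction energy, -34.6 kcal/mol, these steps part so: the more downhill half has its saddle points at a median of 24%, the other half at 29%: in this class the bonds have come less far at the saddle points of the more downhill steps; this step is of the more downhill half. Beside two other classes computed alike, from the most downhill on, each with its median reaction energy and the median of how far the bonds have come at its saddle points: this step's own class, 1,461 steps: -34.6 kcal/mol, 26%; 614 steps of the kind a hetero-Diels-Alder reaction of a diene with a heterodienophile: -15.4 kcal/mol, 43%; 42 steps of the kind a Chugaev elimination: +2.6 kcal/mol, 45%. A next step of this step's class has 5 points to allow for around the class's median: eight of ten or more of its steps keep within that; less far the more downhill that next step is. At the more reliable ωB97M-V/def2-TZVP the median reaction energy for this step's class would be about -45 kcal/mol in place of -34.6 kcal/mol.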